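A: Start at the reactant end of the path, with every bond as drawn: `COC(=O)C[C@@:5]1([N+:7](C)(C)[O-:8])CC[CH2:2]1`. C5 belongs to a four-membered carbon ring. Besides its two ring neighbours it carries N7 and a methylene group that leads to the methyl ester group.

B: N7 holds two methyl groups and O8, with a formal positive charge on N7 and a formal negative charge on O8. C2, a ring carbon bonded to C5, bears H2.

A: Now read across the whole step: `COC(=O)C[C@@:5]1([N+:7](C)(C)[O-:8])CC[CH2:2]1>>COC(=O)C[C:5]1=[CH:2]CC1.C[N:7](C)[OH:8]`.

B: As drawn, from left to right, this step is a Cope elimination.

A: Three bonds form or break. H2-O8 forms, H2-C2 breaks and C5-N7 breaks. C2-C5 rises to a double bond in a ring that stays four-membered, which gives `COC(=O)C[C:5]1=[CH:2]CC1`. The nitrogen part comes away as `C[N:7](C)[OH:8]`, with the former H2 on O8.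

B: The ester side chain stays on C5, and both methyl groups stay on N7. The drawing leaves the course of the path open. Name the terms of the calculation.

A: The level is B3LYP-D3(BJ)/def2-SVP in the gas phase, the energies are given in electronic energy and a barrier is counted from the minimum at the reactant end of the path, unless something else is named. The charges are IAO charges and the bond orders are of Wiberg's kind, in the IAO basis.

B: Then take the path from its reactant side. Look at H2 between C2 and O8, and at C5-N7.

A: 2% into the stretch of the path in which the bonds change, the electronic energy at B3LYP-D3(BJ)/def2-SVP in the gas phase stands at 9.0 kcal/mol above the minimum at the reactant end of the path; H2-O8 is 1.96 Å long (bond order 0.05), H2-C2 is 1.10 Å long (0.89), C5-N7 is 1.70 Å long (0.77).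

B: Where does the transition state lie?

A: The transition state is reached at 56% of the stretch of the path in which the bonds change.

B: How high does the energy stand there?

A: The calculation finds a barrier that comes to 21.4 kcal/mol in electronic energy above the minimum at the reactant end of the path at B3LYP-D3(BJ)/def2-SVP in the gas phase. Beside it stands a barrier that comes to 31.8 kcal/mol in electronic energy above the minimum at the reactant end of the path at ωB97M-V/def2-TZVP//B3LYP-D3(BJ)/def2-SVP in the gas phase.

B: How far have the three forming and breaking bonds come at that point?

A: Early or late is judged here by the bond orders: on average the three forming and breaking bonds have come 52% of their way at the transition state (early under 40%, late over 60%), which makes it central; the place on the way, in per cent of the stretch, is a second measure.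

B: Do H2-C2 and H2-O8 change together or one after the other?

A: Along the path H2-C2 and H2-O8 change together. The path has a single stage.

B: Which of H2-C2 and H2-O8 is further along at the transition state?

A: At the transition state, H2-C2 and H2-O8 are about equally far along.

B: Look again at H2-O8, H2-C2 and C5-N7.

A: 97% into the stretch of the path in which the bonds change, the electronic energy at B3LYP-D3(BJ)/def2-SVP in the gas phase stands at 8.5 kcal/mol above the minimum at the reactant end of the path; H2-O8 is 0.99 Å long (bond order 0.79), H2-C2 is 1.88 Å long (0.08), C5-N7 is 2.52 Å long (0.08). The point at 97% of that stretch is not the path's end: its energy stands 7.7 kcal/mol above the minimum at the product end of the path. The step carries a reaction energy that comes to 0.8 kcal/mol in electronic energy between the minima at the two ends of the path at B3LYP-D3(BJ)/def2-SVP in the gas phase.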